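Which bond is made and which is broken between the labelled atoms of `CC/[N:4]=[C:8](\CC(=O)OC)[N:6](C)[C:1](C)=O>>CC[N:4](/[C:8](CC(=O)OC)=[N:6]/C)[C:1](C)=O`? C1-N4 is the bond to make, and C1-N6 is the bond to break. The step drawn here, read from left to right, is a 1,3-shift of an acyl group between the two nitrogens of an amidine.

What is the acyl group here? C1 is the carbonyl carbon of an acetyl group. It bears a methyl group and a doubly bonded oxygen, and it keeps both of them throughout. Its third bond is the one that changes partner.

What sits at the two nitrogens in the reactant `CC/[N:4]=[C:8](\CC(=O)OC)[N:6](C)[C:1](C)=O`? N6 has three single bonds: to C1, to C8 and to a methyl group. N4 bears an ethyl group and is doubly bonded to C8.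

What links the two nitrogens? Both are joined to C8, and the shift of C1 runs between them across this carbon. Besides the two nitrogens, C8 bears a methylene group, and that methylene group carries a methyl ester. None of the bonds of this side chain changes, and no hydrogen changes its place. Neither molecule as drawn holds a ring.

What is new in the product `CC[N:4]([C:1](C)=O)/[C:8](CC(=O)OC)=[N:6]/C`? N4 now bears the acetyl group through the new C1-N4 bond, beside its ethyl group, and C8-N4 drops to a single bond. N6-C8 rises to a double bond, and N6 bears the methyl group and C8 alone.

Geometries from B3LYP-D3(BJ)/def2-SVP; on them electronic energies in the gas phase, barriers from the reactant at its lowest located minimum. From B3LYP-D3(BJ)/def2-SVP to ωB97M-V/def2-TZVP this step's barrier goes from 33.0 kcal/mol to 34.1 kcal/mol: by +1.1 kcal/mol. The 30 steps of its class computed alike show +1.5 kcal/mol in the median for that change, eight of ten between +0.6 kcal/mol and +2.7 kcal/mol: this step lies inside that span. A next step of this class computed alike: its barrier at B3LYP-D3(BJ)/def2-SVP plus the class's median, give or take 1.2 kcal/mol, is what to expect at ωB97M-V/def2-TZVP: it held in eight of ten or more of these steps. Tried on this step: 34.5 kcal/mol expected, 34.1 kcal/mol found at ωB97M-V/def2-TZVP: off by 0.4 kcal/mol, inside the allowance.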